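`C[C:5]#[N+:2][CH2-:3].C[C:9](CC#N)=[CH2:7]>>C[C:5]1=[N:2][CH2:3][C@@:9](C)(CC#N)[CH2:7]1`

`C[C:5]#[N+:2][CH2-:3].CCC(=O)[C:9](C)=[CH2:7]>>CCC(=O)[C@@:9]1(C)[CH2:3][N:2]=[C:5](C)[CH2:7]1`

One class holds both reactions shown: taken from left to right as drawn, either one is a 1,3-dipolar cycloaddition of a nitrile ylide to an alkene.

One group is changed from one member to the other: the cyanomethyl member has a cyanomethyl group on C9, and the propanoyl member has a propanoyl group there. The left-hand side of each reaction holds two separate molecules. One is the nitrile ylide, the same in both members, with a methyl group on C5, a triple bond from C5 to nitrogen, a positive formal charge on N2 and a negative formal charge on the methylene end C3. The other is the alkene, with C7 as its methylene end and with a methyl group and the changed group on C9. The right-hand side of each reaction is a single molecule with a five-membered ring. The ring atoms are, in sequence, C5, N2, C3, C9 and C7. Two bonds are new on this side: C5-C7 and C3-C9. C7-C9 drops to a single bond. The triple bond of the ylide appears as a carbon-nitrogen double bond, and both formal charges are gone. The changed group sits on C9 on both sides, and so on an atom whose bonds change. In the cyanomethyl member a methylene carbon links C9 to the cyano group, whose carbon stands two bonds from C9. In the propanoyl member the carbonyl carbon is itself bonded to C9, and the ethyl group stands on that carbonyl carbon.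

Lower means more negative or less positive, and a lower member is named only where the two differ by more than 1.0 kcal/mol; both reaction energies are defined alike: the difference between the separate, relaxed molecules of the two sides, with the left-hand side subtracted; in the solvent model no structure is relaxed again: reactants and products stand as optimised in the gas phase; the four reaction energies are electronic energies, computed at B3LYP-D3(BJ)/def2-SVP.

In the gas phase the reaction energy of the cyanomethyl member is -71.8 kcal/mol and that of the propanoyl member -68.9 kcal/mol; the cyanomethyl member's reaction energy is the lower of the two, by 2.9 kcal/mol.

The reaction energies in a conductor-like polarizable continuum model of toluene are -71.8 kcal/mol (the cyanomethyl member) and -68.9 kcal/mol (the propanoyl member): a difference of 2.9 kcal/mol, and the cyanomethyl member lies lower.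

The difference, the propanoyl member's reaction energy less the cyanomethyl member's, is itself a reaction energy: that of a formal exchange, the propanoyl member's reaction run forwards and the cyanomethyl member's run backwards.

The cyanomethyl member's reaction energy shifts by 0.0 kcal/mol between the gas phase and the conductor-like model of toluene; the propanoyl member's shifts by 0.0 kcal/mol; the difference is +2.9 kcal/mol both times: unchanged to the tenth.

In this class, where 328 pairs of 315 reactions are counted, the median sizes are 0.3 kcal/mol for the shift of a reaction energy and 0.2 kcal/mol for the change of a difference; in eight pairs out of ten the change stays at 0.3 kcal/mol or less; 225 pairs can be ranked in the gas phase, and in the conductor-like model of toluene the ranking is unchanged in 220, reversed in none and lost, as too close, in 5; the pairs counted for the class include this pair.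

For one more pair from the class, the difference in the gas phase is kept as the estimate in the conductor-like model of toluene, with 0.3 kcal/mol either way covering eight cases out of ten; of the 225 ranked pairs the ranking survives in 220; for a single reaction energy the median shift is 0.3 kcal/mol: above a difference's 0.2 kcal/mol, yet under twice that; whether the continuum model is right in itself, these counts do not say.

The rule holds exactly here: the difference is the same to the tenth at both settings; the ranking is the same both times: the cyanomethyl member lies lower in the gas phase and in the conductor-like model of toluene.

How often such an estimate holds was counted on some computed cases of the class; for further cases it may hold less often.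

The gas-phase reaction energies are better taken from ωB97M-V/def2-TZVP, which on the same geometries gives -78.8 kcal/mol for the cyanomethyl member and -76.4 kcal/mol for the propanoyl member.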